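The forecaster's first thought was to ask which atoms of the drawing must meet. Read the drawing with me: `CC[N+:2](=[CH2:1])[O-:3].C[C:8](C)=[CH:6]CC#N>>CC[N:2]1[CH2:1][C:8](C)(C)[C@@H:6](CC#N)[O:3]1`. As drawn, from left to right, this step is a 1,3-dipolar cycloaddition of a nitrone to an alkene. Partner A is `[CH2:1]=[N+:2]([O-:3])CC`, which bears C1, N2 and O3, and partner B is `C[C:8](C)=[CH:6]CC#N`, which bears C6 and C8.

So which atoms meet? You can read that straight off the product. Two bonds form, C1-C8 and O3-C6, and a five-membered ring closes through N2, C1, C8, C6 and O3. C1-N2 drops to a single bond, and C8-C6 drops to a single bond. The ethyl group stays on N2, two methyl groups sit on C8, and the cyanomethyl chain sits on C6.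

Now, how would somebody with only this drawing reason? The forecaster reasoned that the unsubstituted carbon C1 was the electrophilic end of the dipole. It reasoned that the two methyl groups on C8 made the alkene electron-rich. The forecaster concluded that electronic demand alone would favour the bond between C1 and C8, which is probably mistaken, since those methyl groups make C6 the more nucleophilic carbon of the alkene. That bond would create a quaternary carbon at C8, and the two methyl groups would press against the nitrone framework. So the forecaster expected C1-C8 to remain fairly long at the transition state. It expected O3-C6 to be the shorter of the two, with the oxygen reaching the methine carbon C6 more easily.

What about the look of the transition state? Both partial bonds should still stand well beyond their final lengths, so the forecaster pictured a central transition state. The alkene should be partly pyramidalized, and the nitrone should be partly bent.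

And the barrier? The forecaster judged that the methyl groups at the forming carbon-carbon bond would raise it above that of a simple terminal alkene. It reasoned that the weak activation of the alkene would raise it as well. Counting from the complex of the two partners should add the binding of that complex to the climb.

Now open the calculation, and begin with the path itself: in the calculation, the path runs in one stage. Its saddle point has a single imaginary frequency of 407i cm-1.

How far apart are the reacting atoms there? Take the carbon-carbon contact: the optimised structure has C1-C8 measuring 2.15 Å at the transition state. The forecast of 2.32 Å for C1-C8 is 0.17 Å longer than the calculated value. Turn to the carbon-oxygen contact, and the same structure has O3-C6 measuring 2.12 Å. The forecast of 2.08 Å for O3-C6 is 0.04 Å shorter than the calculated value and counts as a hit. For scale, the path ends with C1-C8 measuring 1.55 Å at the product end of the path and O3-C6 measuring 1.41 Å.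

Lengths are one measure, and bond orders are another. By bond order is meant the Wiberg bond order in the IAO basis, by charge the IAO charge, at B3LYP-D3(BJ)/def2-SVP. With that settled, how far have the bonds come? The saddle point has C1-C8 with a bond order of 0.40 at the transition state and O3-C6 with a bond order of 0.34. Around the ring you find C1-N2 with a bond order of 1.35, C8-C6 with a bond order of 1.45 and N2-O3 with a bond order of 1.21. C1-C8 has covered 41% of the way to its product bond order, and O3-C6 has covered 36% of the way to its product bond order. On average the two forming bonds stand at 39% of their change in bond order, and the structure has a synchronicity of 0.93 at the transition state. On the look of the saddle point, the blind forecast that the transition state would be central does not hold: the saddle point is early.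

What do the frontier orbitals say? The gap from the HOMO of partner B to the LUMO of partner A at B3LYP-D3(BJ)/def2-SVP, 6.4 eV, is larger than the gap from the HOMO of partner A to the LUMO of partner B at B3LYP-D3(BJ)/def2-SVP, 6.0 eV.

That leaves the energies, and you need their convention: unless something else is named, an energy here is an electronic energy at ωB97M-V/def2-TZVP on geometries from B3LYP-D3(BJ)/def2-SVP in the gas phase and a barrier is counted from the complex of the two partners. What does it cost to bring the partners into shape? The electronic distortion energy of partner B at B3LYP-D3(BJ)/def2-SVP in the gas phase, 12.3 kcal/mol, is smaller than that of partner A, 14.7 kcal/mol. Against that cost stands an electronic interaction energy of -17.7 kcal/mol between the two distorted partners at the transition state at B3LYP-D3(BJ)/def2-SVP in the gas phase.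

Where does the path end? The calculation closes it with a reaction energy that comes to -30.0 kcal/mol in electronic energy between the minima at the two ends of the path at ωB97M-V/def2-TZVP//B3LYP-D3(BJ)/def2-SVP in the gas phase.

And how high is the climb? One figure is a 9.4 kcal/mol barrier in electronic energy above the separated molecules at B3LYP-D3(BJ)/def2-SVP in the gas phase. The other is a 21.7 kcal/mol barrier in electronic energy above the complex of the two partners at ωB97M-V/def2-TZVP//B3LYP-D3(BJ)/def2-SVP in the gas phase. The blind forecast of 17.5 kcal/mol for the barrier in electronic energy above the complex of the two partners at ωB97M-V/def2-TZVP//B3LYP-D3(BJ)/def2-SVP in the gas phase lies 4.2 kcal/mol under the calculated value. The transition state computed for this step is the endo one; the exo one lies lower in energy.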